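Notes to self. I start at the reactant end of the path, with every bond still as drawn: `[CH:3]#[N+:7][CH2-:1].C[Se][CH:4]=[CH2:6]>>C[Se][C@H:4]1[CH:3]=[N:7][CH2:1][CH2:6]1`.

As drawn, from left to right, this step is a 1,3-dipolar cycloaddition of a nitrile ylide to an alkene.

Left partner, `[CH:3]#[N+:7][CH2-:1]`: a chain of three heavy atoms, with C3 at one end, N7 in the middle and C1 at the other end. C3 carries one hydrogen and a triple bond to N7, and C1 is a methylene end. Right partner, `C[Se][CH:4]=[CH2:6]`: C4 and C6 share the double bond, C4 carries one hydrogen and the methylseleno group, and C6 is the methylene end of that molecule.

The labels pair the atoms up: C3 goes to C4, and C1 goes to C6. Two bonds form, C3-C4 and C1-C6. Neither of them touches the selenium, which stays on C4 in the drawing. The product `C[Se][C@H]1C=NCC1` carries a five-membered ring, with the methylseleno group as its one substituent. In the labelled form, `C[Se][C@H:4]1[CH:3]=[N:7][CH2:1][CH2:6]1`, the ring runs C4, C3, N7, C1, C6 and back to C4, and C3 has a double bond to N7.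

For the bond bookkeeping, charges are IAO charges and bond orders are Wiberg bond orders in the IAO basis. The drawing has a double bond between C4 and C6 on the left and a single bond between them on the right: C4-C6 drops to a single bond.

For the energies, unless something else is named, barriers are counted from the complex of the two partners and given in electronic energy, in the gas phase, at B3LYP-D3(BJ)/def2-SVP.

Watch the pairs C3 and C4, and C1 and C6: the point at 2% of the stretch of the path in which the bonds change has an electronic energy at B3LYP-D3(BJ)/def2-SVP in the gas phase of 5.5 kcal/mol above the complex of the two partners, with 2.81 Å for C3-C4 (bond order 0.06), 2.85 Å for C1-C6 (0.06).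

The path runs in one stage.

Where does the transition state lie? 36% of the stretch of the path in which the bonds change lies before the transition state.

How high is the climb to it? The calculation gives a barrier of 9.5 kcal/mol in electronic energy above the complex of the two partners at B3LYP-D3(BJ)/def2-SVP in the gas phase. Next to that stands a barrier of 10.6 kcal/mol in electronic energy above the complex of the two partners at ωB97M-V/def2-TZVP//B3LYP-D3(BJ)/def2-SVP in the gas phase.

How far have the bond changes come at that saddle point? Judged by how far the bond changes have come at the transition state, 25% on average (under 40% early, over 60% late), the transition state is early; the per cent of the stretch says where it lies on the way, which is another measure.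

Now the pairs C3 and C4, and C1 and C6, again: the point at 100% of the stretch of the path in which the bonds change has an electronic energy at B3LYP-D3(BJ)/def2-SVP in the gas phase of 54.7 kcal/mol below the complex of the two partners, with 1.66 Å for C3-C4 (bond order 0.94), 1.65 Å for C1-C6 (0.96).

The point at 100% of that stretch is not the path's end: its energy stands 10.3 kcal/mol above the minimum at the product end of the path.

The calculation puts the step at a reaction energy that comes to -65.0 kcal/mol in electronic energy between the minima at the two ends of the path at B3LYP-D3(BJ)/def2-SVP in the gas phase.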